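Made and broken in `C[C:3](=O)[O:5]/[C:6](C)=[CH:1]\[C:4](CC#N)=[O:8]>>C[C:3](=O)[O:8]/[C:4](CC#N)=[CH:1]\[C:6](C)=[O:5]`: O8-C3 forms, O5-C3 breaks. Those are the only two bonds that appear or vanish as drawn; the other four changes are changes of order along the backbone.

Read the reactant from the left. C3 is the acetyl carbon: it carries a methyl group, a double bond to its own oxygen, and a single bond to O5. O5 is bonded to C6. C6 carries the second methyl group and a double bond to C1. C1 has one hydrogen and a single bond to C4. C4 is a ketone carbon, with a double bond to O8 and a methylene group, and that methylene group bears the cyano group. So the backbone is the five-atom chain O5, C6, C1, C4, O8, with the acetyl group on the O5 end and a bare carbonyl oxygen on the O8 end. As drawn, O5 and C4 stand cis across the C6-C1 double bond.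

Now the product. The acetyl group stands on O8, and C3 has kept its methyl group and its own oxygen. C4-C1 rises to a double bond. C6-O5 rises to a double bond, so C6 is now the ketone carbon, still with its methyl group. O8-C4 drops to a single bond, and C1-C6 drops to a single bond. O8 and C6 stand cis across the C4-C1 double bond. The single and double bonds along the chain have swapped places, and the acetyl group has gone to the other oxygen. The two ends of the chain differ, methyl on C6 and the cyano-bearing methylene group on C4, so reactant and product are two different molecules.

What does it take to carry C3 from O5 to O8?

Energies are electronic, at B3LYP-D3(BJ)/def2-SVP; the barrier is counted from the minimum at the reactant end of the path; each number in a solvent rests on single points at the gas-phase geometries and is set against the gas phase; 0.5 kcal/mol or less counts as about the same.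

For this shift of the acetyl group, the calculation finds a barrier of 13.0 kcal/mol in the gas phase.

The conductor-like model raises the barrier by 0.4 kcal/mol in acetonitrile and raises it by 0.3 kcal/mol in toluene: both count as about the same as in the gas phase.

SMD leaves the barrier unchanged to the tenth of a kcal/mol in acetonitrile and lowers it by 0.1 kcal/mol in toluene: both count as about the same as in the gas phase.

For each solvent the two continuum models, the conductor-like one and SMD, give barriers within 0.5 kcal/mol of each other.

Charges are IAO charges.

The labelled atoms are the acetyl carbon C3, the two oxygens O5 and O8, and the backbone carbons C6, C1 and C4; at them O8-C3 forms, O5-C3 breaks, C4-C1 and C6-O5 each rise to a double bond, and O8-C4 and C1-C6 each drop to a single bond.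

At the transition state the labelled atoms bear 0.12 e more charge, signs aside, than at the reactant end of the path.

In every 100 steps computed alike whose labelled atoms bear over 0.10 e more charge, signs aside, at the transition state, acetonitrile in the conductor-like model lowers the barrier in 64, raises it in 15 and leaves it about the same in 21: this step belongs to the 21 with about the same barrier; in SMD acetonitrile leaves this step's barrier about the same.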